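Of the two new carbon-carbon bonds that close the ring in this step, which one comes into being ahead of the other? The step as drawn is `O=[C:4]=[C:5](Cl)Cl.Clc1cccc(C[C:8]#[CH:1])c1>>O=[C:4]1[C:5](Cl)(Cl)[C:8](Cc2cccc(Cl)c2)=[CH:1]1`. The step drawn here, read from left to right, is a [2+2] cycloaddition of a ketene with an alkyne to a cyclobutenone. Partner A is `O=[C:4]=[C:5](Cl)Cl`, which bears C4 and C5, and partner B is `[CH:1]#[C:8]Cc1cccc(Cl)c1`, which bears C1 and C8. In partner A, C4 carries the oxygen and is doubly bonded to C5, and C5 bears two chlorine atoms. In partner B, C1 is the alkyne end that carries hydrogen, while a methylene group joins C8 to a benzene ring with chlorine at the meta position. Two bonds form: C4-C1 joins the carbon bearing oxygen to the hydrogen-bearing alkyne end, and C5-C8 joins the dichlorinated carbon to the alkyne carbon with the side chain. C5-C4 drops to a single bond, and the triple bond C1-C8 becomes the double bond of the product. The product contains a four-membered ring. How long are the two new bonds at the saddle point? The optimised structure has lengths of 2.84 Å for C5-C8 and 1.83 Å for C4-C1 at the transition state. How far has each bond come in terms of electron sharing? By bond order is meant the Wiberg bond order in the IAO basis, by charge the IAO charge, at B3LYP-D3(BJ)/def2-SVP. C4-C1 has covered 44% of the way to its product bond order at the transition state, and C5-C8 has covered 8% of the way to its product bond order. The same structure has C4-C1 with a bond order of 0.46 and C5-C8 with a bond order of 0.08. The multiple bonds of the two partners appear there as C5-C4 with a bond order of 1.47 and C1-C8 with a bond order of 2.38. On average the two forming bonds stand at 26% of their change in bond order. This is an early transition state. What does the sequence along the path look like? Along the path C4-C1 changes before C5-C8, and the path runs in two stages through a single transition state, with no minimum between them. Which partner gives electrons on the way to the saddle point? Two pairings of frontier orbitals are open, one in each direction. The gap from the HOMO of partner A to the LUMO of partner B at B3LYP-D3(BJ)/def2-SVP, 5.9 eV, is larger than the gap from the HOMO of partner B to the LUMO of partner A at B3LYP-D3(BJ)/def2-SVP, 4.1 eV. In the computed charges, partner B has given up 0.29 e of charge at the transition state, and partner A has taken up 0.29 e of charge at the transition state. How high is the climb to this structure? What follows is electronic energy at ωB97X-D/def2-TZVP on geometries from B3LYP-D3(BJ)/def2-SVP in the gas phase, with each barrier counted from the separated molecules, wherever nothing else is named. Across the methods applied, one set of structures, the saddle point and the minima on both sides as optimised at B3LYP-D3(BJ)/def2-SVP, gives a barrier in electronic energy above the separated molecules in the gas phase of 7.4 kcal/mol at B3LYP-D3(BJ)/def2-SVP, 5.8 kcal/mol at B3LYP-D3(BJ)/6-31G(d), 7.6 kcal/mol at PBE0-D3(BJ)/def2-TZVP, 13.9 kcal/mol at ωB97M-V/def2-TZVP and 14.5 kcal/mol at ωB97X-D/def2-TZVP. What does a polar continuum do to the climb? Going from the gas phase to the SMD (solvation model based on density) continuum model of acetonitrile at B3LYP-D3(BJ)/def2-SVP, in electronic energy, lowers the barrier, counted from the separated molecules, by 4.3 kcal/mol. Where does the step end, once the ring is closed? The four-membered ring product lies at a -56.9 kcal/mol reaction energy at ωB97X-D/def2-TZVP//B3LYP-D3(BJ)/def2-SVP in the gas phase, in electronic energy, between the separate, relaxed molecules of the two sides.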